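On the nitrone `C/[CH:9]=[N+:6](/C)[O-:2]`, C9 carries a methyl group and one hydrogen and is double-bonded to N6. N6 carries a second methyl group and the formal positive charge, while its neighbour O2 has the formal negative charge. On the alkyne `C[C:4]#[C:1]c1ccco1`, the triple bond joins C4, which bears a methyl group, to C1, which bears a furyl ring. The two ends of the three-atom unit C9, N6, O2 thus face a triple bond with two different ends, and two pairings are open.

Path 1 pairs C9 with the methyl-bearing carbon and O2 with the furyl-bearing carbon: `C/[CH:9]=[N+:6](/C)[O-:2].C[C:4]#[C:1]c1ccco1>>C[C@@H:9]1[N:6](C)[O:2][C:1](c2ccco2)=[C:4]1C`. Here C9-C4 and O2-C1 form. Path 2 takes the opposite pairing: `C/[CH:9]=[N+:6](/C)[O-:2].C[C:4]#[C:1]c1ccco1>>C[C@H:9]1[N:6](C)[O:2][C:4](C)=[C:1]1c1ccco1`. Here C9-C1 and O2-C4 form. Each path makes two new bonds and closes a ring of five atoms, and in each C9-N6 drops to a single bond and C1-C4 to a double bond. The two products differ in where the substituents stand. On path 1 the furyl ring stands on the carbon bonded to O2 and the alkyne's methyl group on the carbon bonded to C9, and on path 2 these two groups change places.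

The forecaster reasoned that the furyl ring would enlarge the lowest unoccupied orbital on C4. It expected that O2 would attack C4 and that C9 would bond to C1. The forecaster thought that conjugation with the furan ring would stabilize the new bond at C1. It reasoned that the methyl groups on C4 and C9 would collide on path 1. It thought that the furan ring would rotate out of the way of C9 on path 2. The forecaster expected that path 2 would have the lower barrier. It judged that the alkyne was not strongly polarized and that the furan was only a modest donor. It expected that the gap would be moderate.

The level is ωB97M-V/def2-TZVP//B3LYP-D3(BJ)/def2-SVP in the gas phase, the energies are given in electronic energy and a barrier is counted from the separated molecules, unless something else is named. On the order of the two barriers, the blind forecast that path 2 would have the lower barrier holds: the barrier in electronic energy above the separated molecules at ωB97M-V/def2-TZVP//B3LYP-D3(BJ)/def2-SVP in the gas phase on path 1, 17.2 kcal/mol, is higher than that on path 2, 11.9 kcal/mol. The blind forecast of 2.0 kcal/mol for the gap by which path 2 would lie below the other, both barriers taken in electronic energy above the separated molecules at ωB97M-V/def2-TZVP//B3LYP-D3(BJ)/def2-SVP in the gas phase, came out 3.3 kcal/mol too small.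

Setting the two saddle points against each other, the barrier in electronic energy above the separated molecules at ωB97M-V/def2-TZVP//B3LYP-D3(BJ)/def2-SVP in the gas phase of path 1 lies 5.3 kcal/mol above that of path 2. Path 2 is favoured over path 1, of the paths computed.

How do the two saddle points compare in structure? At each transition state the reacting atoms form a ring of five atoms. By bond order is meant the Wiberg bond order in the IAO basis, by charge the IAO charge, at B3LYP-D3(BJ)/def2-SVP. The transition state is early in both paths. Path 1 shows lengths of 2.13 Å for C9-C4 and 2.27 Å for O2-C1 at the transition state of path 1. Its two alkyne carbons carry -0.07 e on C4 and -0.04 e on C1. Path 2 shows lengths of 2.24 Å for C9-C1 and 2.09 Å for O2-C4 at the transition state of path 2. There the alkyne carbons carry -0.16 e on C1 and 0.04 e on C4. On the atoms of the nitrone, the two paths are about the same in the charge on C9 and the charge on O2, all at the transition state.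

The products themselves are the next point of contrast. The reaction energy in electronic energy between the separate, relaxed molecules of the two sides at ωB97M-V/def2-TZVP//B3LYP-D3(BJ)/def2-SVP in the gas phase on path 2, -51.7 kcal/mol, is lower than that on path 1, -47.6 kcal/mol. A last pair of barriers comes from the method used for the geometries: the barrier in electronic energy above the separated molecules at B3LYP-D3(BJ)/def2-SVP in the gas phase on path 2, 7.0 kcal/mol, is lower than that on path 1, 11.7 kcal/mol.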